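`N#CC[CH:3]=[CH2:10].O=[N+]([O-])c1cccc([C:8](=[O:6])[O:4][OH:2])c1>>N#CC[C@H:3]1[CH2:10][O:2]1.O=[N+]([O-])c1cccc([C:8]([OH:6])=[O:4])c1`

`N#CC[CH:3]=[CH2:10].C1CCC([C:8](=[O:6])[O:4][OH:2])C1>>N#CC[C@@H:3]1[CH2:10][O:2]1.C1CCC([C:8]([OH:6])=[O:4])C1`

The two reactions shown share their class: either one, taken from left to right as drawn, is an epoxidation of an alkene by a peracid (the Prilezhaev reaction).

The single change between the left-hand sides is the group on C8 of the peracid: a 3-nitrophenyl group in the 3-nitrophenyl member, a cyclopentyl group in the cyclopentyl member. Each left-hand side holds two molecules: the alkene, with a cyanomethyl group on C3, and the peracid, in which C8 is double-bonded to O6 and singly bonded to O4, and O4 carries O2, which carries H2. Each right-hand side holds an epoxide, a three-membered ring, and a carboxylic acid. C3, C10 and O2 make up the epoxide, and the two members draw it with opposite configuration at C3. The two drawn epoxides are mirror images, and each reaction gives both. In the acid, C8 is bonded to O4 and O6, and the former H2 sits on O6. In both members the right-hand side has three bonds that the left-hand side lacks: C10-O2, C3-O2 and H2-O6. Gone are O2-H2 and O2-O4. C10-C3 drops to a single bond, C8-O6 drops to a single bond, and O4-C8 rises to a double bond. The changed group is bonded directly to C8, an atom whose bonds change, in the peracid on the left and in the acid on the right. In the 3-nitrophenyl member, the nitro group stands meta to the ring carbon bonded to C8. The epoxide carries neither changed group.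

Reactants and products keep the structures optimised at B3LYP-D3(BJ)/def2-SVP, at whichever level their energy is computed; which member has the lower, that is the more negative, reaction energy is said only for differences above 1.0 kcal/mol; either member's reaction energy is a difference between the separate, relaxed molecules of the two sides: right-hand side less left-hand side; what is compared throughout is the electronic reaction energy in the gas phase.

The 3-nitrophenyl member's reaction energy at B3LYP-D3(BJ)/def2-SVP amounts to -49.3 kcal/mol, the cyclopentyl member's to -47.1 kcal/mol; the 3-nitrophenyl member's reaction energy is the lower of the two, by 2.2 kcal/mol.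

At ωB97M-V/def2-TZVP, -50.7 kcal/mol is computed as the reaction energy of the 3-nitrophenyl member, -48.5 kcal/mol as that of the cyclopentyl member: a difference of 2.2 kcal/mol, and the 3-nitrophenyl member lies lower.

The difference, the cyclopentyl member's reaction energy less the 3-nitrophenyl member's, is itself a reaction energy: that of a formal exchange, the cyclopentyl member's reaction run forwards and the 3-nitrophenyl member's run backwards.

On going from B3LYP-D3(BJ)/def2-SVP to ωB97M-V/def2-TZVP the reaction energy of the 3-nitrophenyl member shifts by -1.4 kcal/mol, the one of the cyclopentyl member by -1.4 kcal/mol; the difference is +2.2 kcal/mol both times: unchanged to the tenth.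

For 570 pairs from 412 reactions of the class, one reaction energy shifts by 1.8 kcal/mol and a pair's difference by 0.2 kcal/mol (median sizes); in eight pairs out of ten the difference changes by 0.5 kcal/mol at most; ranking is possible at B3LYP-D3(BJ)/def2-SVP for 314 pairs: at ωB97M-V/def2-TZVP the ranking comes out the same in 289, opposite in none, too close to call in 25; this pair is part of that count.

For one more pair from the class, the difference at B3LYP-D3(BJ)/def2-SVP serves as the estimate at ωB97M-V/def2-TZVP, to within 0.5 kcal/mol eight times out of ten; in 289 of the 314 ranked pairs the lower member stays the same; for a single reaction energy the median shift is 1.8 kcal/mol, two times the difference's 0.2 kcal/mol or more; the accuracy of either level is not what these counts test.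

The rule holds exactly here: the difference is the same to the tenth at both settings; and the 3-nitrophenyl member keeps the lower reaction energy from B3LYP-D3(BJ)/def2-SVP to ωB97M-V/def2-TZVP.

How often such an estimate holds was counted on some computed cases of the class; for further cases it may hold less often.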